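`COCC[C:9]1(F)[N:1]=[N:2]1`

The reacting carbon C9 carries a fluorine atom and a methoxyethyl chain, whose ether oxygen stands two methylene groups away from C9: `COCC[C:9]1(F)[N:1]=[N:2]1>>COCC[C:9]F.[N:1]#[N:2]`. As drawn, from left to right, this step is a loss of dinitrogen from a diazirine to a carbene. In the reactant, `COCC[C:9]1(F)[N:1]=[N:2]1`, C9 is the one carbon of a three-membered ring, bonded to both N1 and N2, and a double bond joins the two nitrogens. C9-N1 and C9-N2 both break in this step, and the ring opens. N1 and N2 leave as a molecule of their own, `N#N`, now joined by a triple bond. What is new in the other product, `COCC[C:9]F`, is C9 with two bonds left, one to the fluorine and one to the chain. Counted from the reactant at its lowest located minimum: electronic energies, gas phase, geometries from B3LYP-D3(BJ)/def2-SVP throughout. -0.7 kcal/mol: by so much this step's barrier moves from B3LYP/def2-SVP, 37.4 kcal/mol, to B3LYP-D3(BJ)/def2-SVP, 36.7 kcal/mol. Eight of ten of the 106 steps of its class computed alike show a move between -0.8 kcal/mol and +0.6 kcal/mol, with a median of -0.3 kcal/mol: this step lies inside that span. The class's median move, -0.3 kcal/mol, is slight, and the allowance is what counts; the B3LYP-D3(BJ)/def2-SVP barrier of a next step computed alike is estimated from its B3LYP/def2-SVP barrier by adding the class's median, and 0.9 kcal/mol is the allowance: in eight of ten cases or more a counted step stayed within the allowance. With nothing added this step's barriers at B3LYP/def2-SVP and at B3LYP-D3(BJ)/def2-SVP lie 0.7 kcal/mol apart; adding the median gives 37.1 kcal/mol and leaves 0.4 kcal/mol: within the allowance. This step belongs to the 106 steps counted.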